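Could you walk me through these two reactions, from the drawings to what the calculation makes of them?

Gladly, and everything starts from the drawings: `C1[N:14]=[C:11]1[O:8][CH2:10][CH3:3]>>C1[NH:14][C:11]1=[O:8].[CH2:3]=[CH2:10]` is the first reaction and `C=C(N)[CH:15]=[CH2:4].N[N:7]=[CH2:6]>>[H]/[C-:6]=[N+:7](\N)[CH:15](C(=C)N)[CH3:4]` is the second reaction.

Read the left side of the first reaction as one molecule. It holds a three-membered ring made of a methylene carbon, N14 and C11, with a double bond between C11 and N14. C11 also carries an oxygen, O8, and O8 carries a two-carbon chain, which makes the group on the ring an ethoxy group. In that chain C10 is the methylene carbon on O8 and C3 is the methyl carbon at the outer end. One of the hydrogens on C3 is called H3 here, and that hydrogen is the atom to watch.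

Now the right side, where two molecules stand. One is ethene, built from C3 and C10. The other still has the three-membered ring, but O8 is now a carbonyl oxygen on C11, and N14 carries the former H3.

Go through the changes bond by bond. N14-H3 forms and C3-H3 breaks, which carries H3 from carbon to the ring nitrogen. C10-O8 breaks, which frees the two-carbon chain from the oxygen. C10-C3 rises to a double bond, C11-O8 rises to a double bond, and C11-N14 drops to a single bond. The reacting atoms H3, C3, C10, O8, C11 and N14 form a ring of six atoms at the transition state. On the right there is a carbonyl group, a hydrogen on the ring nitrogen and a molecule of ethene, and the left side has none of these. The calculation treats all of these changes as one reaction step through one saddle point.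

The first reaction's barriers are counted from the minimum at the reactant end of the path, the second's from the separated molecules; all stand at ωB97M-V/def2-TZVP on geometries from B3LYP-D3(BJ)/def2-SVP in the gas phase. A frequency calculation at B3LYP-D3(BJ)/def2-SVP gives the zero-point and thermal terms; the temperature is 298.15 K.

Here is the computed account of the ring while H3 passes from C3 to N14 and ethene leaves.

The first reaction's barrier in kcal/mol: electronic energy 48.6; with zero-point energy 44.0; enthalpy 43.6; free energy (harmonic, 1 atm) 44.5; free energy (low modes after Grimme, 1 M) 44.4.

The second reaction has two molecules on its left side. One is a chain of four carbons with two double bonds, a diene. C4 is a methylene end, double-bonded to C15, and C15 is joined to a carbon that bears an amino group and another methylene end. The other molecule is a hydrazone: C6 is double-bonded to N7, N7 carries an amino group, and C6 carries two hydrogens, one of them named H6.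

The right side shows one molecule. The former H6 now sits on C4, which has become a methyl group on C15. C15 is now bonded to N7 and still carries the carbon with the amino group and its double bond. C6 has one hydrogen on it and is still drawn with a double bond to N7, and the drawing puts a formal minus charge on C6 and a formal plus charge on N7.

Bond by bond, C4-H6 forms and C6-H6 breaks, which carries H6 from the hydrazone over to the diene. C15-N7 forms, and that new bond joins the two molecules. C15-C4 drops to a single bond. Two bonds form here and one breaks. On the right there is a methyl group and a pair of formal charges, and neither stood on the left.

The calculation treats the second reaction, too, as one reaction step, running from the separated diene and hydrazone to the single product.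

The barrier of the second reaction, kind by kind, in kcal/mol: 48.6 (electronic energy), 47.3 (with zero-point energy), 46.6 (enthalpy), 59.4 (free energy, harmonic, 1 atm), 57.7 (free energy, low modes after Grimme, 1 M).

Left of the arrow, the ring stands alone in the first reaction and the diene has the hydrazone beside it in the second reaction.

Moving the standard state from 1 atm to 1 M lowers the free-energy barrier by 1.9 kcal/mol at 298.15 K (RT ln 24.46) where two molecules become one saddle point, as in the second reaction, and leaves it as it is where one species goes in, as in the first reaction. The low modes' treatment after Grimme moves the first reaction's barrier by -0.1 and the second's by +0.2 kcal/mol in the last step, apart from the standard state.

Side by side, two molecules go into the second reaction, one into the first reaction; in both a hydrogen is among the atoms whose bonds form or break.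

The drawings tell you what that hydrogen does in each case. In the first reaction it passes from a carbon to a ring nitrogen, and in the second reaction it passes from one carbon to another. The first reaction ends in two molecules and the second reaction in one. The first drawing has a ring on both sides of the arrow, and the second drawing has none on either side. The first drawing carries no formal charge anywhere, while the second ends with a plus beside a minus.

Back at the two drawings, the two barriers, within 1.0 kcal/mol of each other in electronic energy, lie 13.3 kcal/mol apart in free energy (low modes after Grimme, 1 M), the second reaction's the higher.

Keep the lone ring on one side and the diene with its partner on the other for the next account.

Step by step, the first reaction's barrier less the second's changes by -3.3 with zero-point energy, by +0.3 on the way to enthalpy, by -11.9 on the way to free energy and by +1.6 kcal/mol in the last step: together -13.3 kcal/mol, from 0.0 kcal/mol in electronic energy to -13.3 kcal/mol in free energy (low modes after Grimme, 1 M).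

The same pair of drawings carries one further remark.

Of the four steps the step to free energy moves the gap most; the step to free energy and the last step pull against each other.

For the ring with its side chain and for the diene beside its hydrazone, from enthalpy to free energy (harmonic, 1 atm) the second reaction's barrier shifts by +12.8 and the first reaction's by +0.9 kcal/mol; 11.9 kcal/mol lies between the two steps, and the higher one is the second reaction's.

Take the ring with its ethoxy group: one molecule goes in, and it is still one structure at its saddle point.

The first reaction's step from enthalpy to free energy (harmonic, 1 atm), +0.9 kcal/mol, by its parts: 0.0 from translation, 0.0 from rotation, +0.9 kcal/mol from vibrations.

Now the diene and the hydrazone: two molecules go in, and at the saddle point they are one structure.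

Of the second reaction's step of +12.8 kcal/mol from enthalpy to free energy (harmonic, 1 atm), translation gives +10.7, rotation +5.5, the vibrations -3.4 kcal/mol.

Both accounts can stand next to each other, the lone ring beside the pair that becomes one: translation and rotation, the motion of whole molecules, move the second reaction's barrier by +16.2 and the first reaction's by 0.0 kcal/mol: in the second reaction the vibrations give back a part of what the lost motion costs.

In the pair at hand, with the diene and hydrazone on one side and the ring on the other, the step from enthalpy to free energy is the higher for the reaction from two molecules, as in 100 of 100 pairs of this kind.

Where two molecules must meet, the saddle point has less freedom of motion than the separate molecules; the entropy lost, times the temperature, adds to the free-energy barrier.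

Reading each reaction on its own again, from the ethoxy ring to the diene and its partner, the largest single step in size is the step from electronic energy to electronic energy with zero-point energy in the first reaction, -4.6 kcal/mol, and the step from enthalpy to free energy (harmonic, 1 atm) in the second, +12.8 kcal/mol.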